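The question is, for the step `O=[N+]([O-])c1ccc([S@:6](=O)[O:9][CH2:3][C:2]#[CH:8])cc1>>O=[N+]([O-])c1ccc([S@@:6](=O)([CH:8]=[C:2]=[CH2:3])=[O:9])cc1`, which bonds change, how far they have come at the transition state, and how high the barrier is.

The forecaster could see the two structures, the bonds that change, the level, the medium and what was asked; it could see no number of the calculation. The step drawn here, read from left to right, is a [2,3] rearrangement of a propargyl sulfinate to an allenyl sulfone.

In the reactant, S6 carries the para-nitrophenyl ring, a doubly bonded oxygen and O9. O9 is bonded to C3, C3 to C2, and C2 by a triple bond to the terminal carbon C8. In the product, S6 is bonded to C8 and carries two doubly bonded oxygens, one of them O9, while C8, C2 and C3 form an allene chain. As drawn, C8-S6 forms and C3-O9 breaks. C2-C3 rises to a double bond, O9-S6 rises to a double bond, and C8-C2 drops to a double bond. At the transition state the reacting atoms S6, O9, C3, C2 and C8 form a ring of five atoms.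

The forecaster reasoned that a lone pair on S6 should become the new bond to C8. The forecaster judged that the para-nitrophenyl ring would have only a modest net effect on the barrier. The forecaster thought that sulfur should reach the unhindered terminal alkyne carbon easily. The forecaster argued that the change from sulfinate to sulfone should be strongly downhill, because a sulfur-carbon bond with a sulfonyl arrangement should be much more stable than the ester linkage. The forecaster concluded that so strongly exothermic a shift should have an early transition state. C3-O9 would then be only moderately stretched, and C8-S6 would still be long. The forecaster guessed a figure for the barrier and a distance for each of these two bonds.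

Now the energies: energies are given in electronic energy at ωB97M-V/def2-TZVP//B3LYP-D3(BJ)/def2-SVP in the gas phase, unless something else is named, and a barrier is counted from the reactant at its lowest located minimum. The step as a whole comes to a -13.8 kcal/mol reaction energy in electronic energy between the separate, relaxed molecules of the two sides at ωB97M-V/def2-TZVP//B3LYP-D3(BJ)/def2-SVP in the gas phase. On the medium, going from the gas phase to the SMD (solvation model based on density) continuum model of acetonitrile at B3LYP-D3(BJ)/def2-SVP, in electronic energy, lowers the barrier, counted from the reactant at its lowest located minimum, by 2.9 kcal/mol. For the other solvent, going from the gas phase to the SMD (solvation model based on density) continuum model of toluene at B3LYP-D3(BJ)/def2-SVP, in electronic energy, lowers the barrier, counted from the reactant at its lowest located minimum, by 1.3 kcal/mol. On the geometries optimised at B3LYP-D3(BJ)/def2-SVP, the saddle point's and those of the minima on both sides, the barrier in electronic energy above the reactant at its lowest located minimum in the gas phase comes to 33.2 kcal/mol at B3LYP-D3(BJ)/def2-SVP, 26.9 kcal/mol at B3LYP-D3(BJ)/def2-TZVP, 36.6 kcal/mol at M06-2X/6-311+G(d,p), 34.6 kcal/mol at M06-2X/6-31G(d) and 28.5 kcal/mol at ωB97M-V/def2-TZVP. The blind forecast of 27.0 kcal/mol for the barrier in electronic energy above the reactant at its lowest located minimum at ωB97M-V/def2-TZVP//B3LYP-D3(BJ)/def2-SVP in the gas phase lies 1.5 kcal/mol under the calculated value and counts as a hit.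

The saddle point has a single imaginary frequency of 156i cm-1. The bond that forms ends at a C8-S6 distance of 1.80 Å at the product end of the path, and the optimised saddle point has a C8-S6 distance of 1.93 Å at the transition state. The forecast of 2.40 Å for C8-S6 is 0.47 Å longer than the calculated value. The bond that breaks starts from a C3-O9 distance of 1.43 Å at the reactant end of the path, and the saddle point has a C3-O9 distance of 1.58 Å at the transition state. The forecast of 2.05 Å for C3-O9 is 0.47 Å longer than the calculated value.

To follow the bonds along the path, note that the bond orders are of Wiberg's kind, in the IAO basis and the charges are IAO charges, at B3LYP-D3(BJ)/def2-SVP. The two drawn changes stand at a C8-S6 bond order of 0.62 at the transition state and a C3-O9 bond order of 0.73. The remaining ring bonds stand at a C2-C3 bond order of 1.20, an O9-S6 bond order of 0.85 and a C8-C2 bond order of 2.08. The atoms of the new bond carry charge as well: the path opens with S6 with a charge of 1.24 e at the reactant end of the path and C8 with a charge of -0.20 e, and the saddle point has S6 with a charge of 1.67 e at the transition state and C8 with a charge of -0.36 e.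

In the motion across the saddle point, of the stretching of the two forming and breaking bonds in the imaginary mode, C8-S6 makes up 72%. Along the path the bonds change in one stage, and along the path C8-S6 changes before C3-O9. C8-S6 has made 83% of its change in bond order at the transition state, and C3-O9 has made 23% of its change in bond order. At the transition state, C3-O9 is less advanced than C8-S6, with a synchronicity of 0.43 at the transition state. On average the two forming and breaking bonds stand at 53% of their change in bond order at the transition state. As to the look of the saddle point, the blind forecast that the transition state would be early does not hold: the saddle point is central.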